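A: On seeing `Nn1ccc(=O)nc1`, the forecaster thought of cost. The forecaster reasoned that the ring would give up all of its cyclic stabilisation in this step.

B: What has to change, as drawn?

A: The labelled reaction is `Nn1c[n:6][c:7](=[O:5])[cH:2][cH:9]1>>NN1C=[N:6][CH:9]1[CH:2]=[C:7]=[O:5]`. N6 moves across the fragment made of C7, C2 and C9. C7-N6 breaks, and C9-N6 forms. The starting ring contracts to a small ring. C2, C7 and O5 end up as a ketene side chain. No bond to hydrogen is involved.

B: And what did the forecaster make of the product?

A: The forecaster judged that a small ring with an imine in it would be costly, and it reasoned that a ketene would add to the bill. It thought the neighbouring nitrogen atoms might feed some electron density into the new bond at C9. It thought O5 could take up density as the old bond to C7 gives way. The forecaster concluded that these aids would not make up for what is given up.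

B: So a demanding climb was expected. What about the saddle point?

A: The forecaster argued that a product so high in energy should pull the transition state toward itself. It expected the breaking bond to be strongly stretched there, and it expected the forming bond to be already close to an ordinary single bond.

B: Then geometry first. Where does C9-N6 stand?

A: The optimised saddle point has C9-N6 measuring 1.95 Å at the transition state, against C9-N6 measuring 1.49 Å at the product end of the path. On that distance, the blind forecast of 1.82 Å for C9-N6 at the transition state is 0.13 Å shorter than the calculated value and counts as a hit.

B: And the bond that N6 leaves?

A: In the calculation we find C7-N6 measuring 1.42 Å at the reactant end of the path and then C7-N6 measuring 1.58 Å at the transition state. The forecast of 2.10 Å for C7-N6 is 0.52 Å longer than the calculated value.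

B: Lengths are one gauge. How far have the two bonds come in bond order?

A: A convention beforehand: bond orders are Wiberg bond orders in the IAO basis and charges are IAO charges, at B3LYP-D3(BJ)/def2-SVP. With that, C9-N6 stands at 54% of its change in bond order at the transition state, and C7-N6 stands at 28% of its change in bond order.

B: What of the pair as a whole?

A: On average the two forming and breaking bonds stand at 41% of their change in bond order. As to the place of the saddle point on the path, the blind forecast that the transition state would be late does not hold: the saddle point is central.

B: Does the motion need an intermediate?

A: The path runs in one stage.

B: Now the energies. Under which convention?

A: For everything that comes now, the level is M06-2X/def2-TZVP//B3LYP-D3(BJ)/def2-SVP in the gas phase and the energies are given in electronic energy, unless something else is named; a barrier is counted from the minimum at the reactant end of the path. The two ends of the path are separated by a reaction energy of 50.0 kcal/mol in electronic energy between the minima at the two ends of the path at M06-2X/def2-TZVP//B3LYP-D3(BJ)/def2-SVP in the gas phase.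

B: How high is the climb, and do other functionals change it?

A: Two other treatments come before the main one. One yields a barrier of 95.5 kcal/mol in electronic energy above the minimum at the reactant end of the path at B3LYP-D3(BJ)/def2-SVP in the gas phase. Another yields a barrier of 95.8 kcal/mol in electronic energy above the minimum at the reactant end of the path at ωB97M-V/def2-TZVP//B3LYP-D3(BJ)/def2-SVP in the gas phase. The computed value to be judged is a barrier of 99.0 kcal/mol in electronic energy above the minimum at the reactant end of the path at M06-2X/def2-TZVP//B3LYP-D3(BJ)/def2-SVP in the gas phase.

B: And the estimate?

A: For the height of the climb, the blind forecast of 68.0 kcal/mol for the barrier in electronic energy above the minimum at the reactant end of the path at M06-2X/def2-TZVP//B3LYP-D3(BJ)/def2-SVP in the gas phase lies 31.0 kcal/mol under the calculated value.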